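`C[C:6](=[C:2](\N)O)/[CH:5]=[CH:7]/N`

One bond has to be made: C2-C7 forms. Nothing breaks outright. I start from `C[C:6](=[C:2](\N)O)/[CH:5]=[CH:7]/N` and want to reach `C[C:6]1=[CH:5][CH:7](N)[C:2]1(N)O`.

I walk the chain. C2 carries an amino group and a hydroxyl group. C2 is doubly bonded to C6, which carries the methyl group. C6 is singly bonded to C5. C5 is doubly bonded to C7, and C7 carries the other amino group. So the reacting chain runs C2, C6, C5, C7, and its two ends must meet.

Now the bookkeeping. C2-C6 drops to a single bond. C6-C5 rises to a double bond. C5-C7 drops to a single bond. That leaves one double bond inside the product's ring of four carbons. At the saddle point the reacting atoms form a ring of four atoms: C2, C6, C5, C7.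

The saddle point and the minima on both sides were optimised at B3LYP-D3(BJ)/def2-SVP. Every other level is a single point on those geometries.

What is open? How high is the barrier at the geometry's own level? What do the other levels give for it? What does each give for the reaction energy? How much does the barrier move with the level?

I need a convention here: energies are given in electronic energy at B3LYP-D3(BJ)/def2-SVP in the gas phase, unless something else is named, and a barrier is counted from the minimum at the reactant end of the path.

Barriers come next. The calculation gives this: with the saddle point and the minima on both sides kept as optimised at B3LYP-D3(BJ)/def2-SVP, the barrier in electronic energy above the minimum at the reactant end of the path in the gas phase comes to 42.1 kcal/mol at B3LYP-D3(BJ)/def2-SVP, 42.6 kcal/mol at B3LYP/def2-SVP and 41.4 kcal/mol at ωB97M-V/def2-TZVP.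

Now the reaction energies, level by level. At the geometry's own level the calculation gives a 16.7 kcal/mol reaction energy in electronic energy between the minima at the two ends of the path at B3LYP-D3(BJ)/def2-SVP in the gas phase. With the dispersion term left off it gives a 17.2 kcal/mol reaction energy in electronic energy between the minima at the two ends of the path at B3LYP/def2-SVP//B3LYP-D3(BJ)/def2-SVP in the gas phase. The third level gives a 10.4 kcal/mol reaction energy in electronic energy between the minima at the two ends of the path at ωB97M-V/def2-TZVP//B3LYP-D3(BJ)/def2-SVP in the gas phase.

Then the shifts of the barrier, in the same order of levels. As the calculation has it, in electronic energy in the gas phase, the change from B3LYP-D3(BJ)/def2-SVP to B3LYP/def2-SVP//B3LYP-D3(BJ)/def2-SVP moves the barrier, counted from the minimum at the reactant end of the path, by 0.5 kcal/mol, which counts as about the same. For the remaining level, in electronic energy in the gas phase, the change from B3LYP-D3(BJ)/def2-SVP to ωB97M-V/def2-TZVP//B3LYP-D3(BJ)/def2-SVP moves the barrier, counted from the minimum at the reactant end of the path, by 0.7 kcal/mol, which counts as about the same.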